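The question is which bonds change in `CC(C)(C)O[C:6]1=[CH:4][CH2:2][N:5]=[N:8][C@H:7]1C>>CC(C)(C)O/[C:6](=[CH:7]\C)[CH:4]=[CH2:2].[N:8]#[N:5]` and what stands at the reacting atoms. C7 carries a methyl group and one hydrogen, and its ring neighbour C6 carries a tert-butoxy group through oxygen, while C2 is a ring methylene with two hydrogens. The step drawn here, read from left to right, is a retro-Diels-Alder loss of dinitrogen from a 3,6-dihydropyridazine to a diene. The reactant is a six-membered ring of C6, C4, C2, N5, N8 and C7, drawn with double bonds at C6-C4 and N5-N8 and with a stereocentre at C7. Two bonds break in the same step: C7-N8 and C2-N5. The two ring nitrogens leave as dinitrogen, and N5-N8 rises to a triple bond. C6-C4 drops to a single bond. C7-C6 rises to a double bond, drawn with the methyl group of C7 cis to the oxygen on C6. C4-C2 rises to a double bond, and C2 becomes the methylene end of the diene. The barriers told here are electronic energies, all at B3LYP-D3(BJ)/def2-SVP; a solvent model enters by single points alone, on the geometries optimised in the gas phase; barriers are heights above the reactant at its lowest located minimum. In the gas phase this step's barrier is 9.9 kcal/mol; in a conductor-like polarizable continuum model of toluene it is 10.7 kcal/mol, and the shift is +0.8 kcal/mol. Across the 345 steps counted in this class, the shift of the barrier has +1.0 kcal/mol as its median and +0.5 kcal/mol to +1.2 kcal/mol as the span of eight in ten; this step belongs to those counted and lies within that span. As for a further step of this class, the barrier in the conductor-like model of toluene is estimated as the one in the gas phase plus 1.0 kcal/mol, plus or minus 0.5 kcal/mol, the farthest that the span runs from its median; such a margin leaves the continuum model's own error aside. Carried out on this step, the rule gives 9.9 kcal/mol plus 1.0 kcal/mol, that is 10.9 kcal/mol; the calculation in the conductor-like model of toluene gives 10.7 kcal/mol, and that leaves 0.2 kcal/mol, inside the margin; without the 1.0 kcal/mol of the rule the gap is 0.8 kcal/mol.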